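I read the drawing first. The cyanomethyl member is `[CH:1]#[N+:3][CH2-:5].N#CC[CH:9]=[CH2:6]>>N#CC[C@H:9]1[CH:1]=[N:3][CH2:5][CH2:6]1`. The benzyl member is `[CH:1]#[N+:3][CH2-:5].c1ccc(C[CH:9]=[CH2:6])cc1>>c1ccc(C[C@H:9]2[CH:1]=[N:3][CH2:5][CH2:6]2)cc1`. C6 is a bare methylene end. C9 carries the group that varies: cyanomethyl in one member, benzyl in the other. Each group joins C9 through a methylene, and that methylene holds the cyano group or the phenyl ring. The partner of the alkene is `[CH:1]#[N+:3][CH2-:5]` in both members, with C1 and C5 at its ends and N3 between them. C1-C9 forms. C5-C6 forms. C9-C6 drops to a single bond, and C1-N3 drops from a triple to a double bond. Two bonds form, and the product `N#CC[C@H:9]1[CH:1]=[N:3][CH2:5][CH2:6]1` holds a ring of five atoms. I commit to this: the change sits on C9 itself, an atom that gains a bond.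

What would that group do? The forecaster judged that neither group could reach the alkene by conjugation. It reasoned that the filled orbital of the dipole would push into the empty orbital of the alkene. A cyano group behind a methylene should pull density through the bonds and lower that empty orbital a little. The phenyl ring should offer no electronic help and should add a small cost around C9. The forecaster concluded that the cyanomethyl member would have the lower barrier. The forecaster guessed a gap between the two barriers as well.

Now the energies. What follows is electronic energy at ωB97M-V/def2-TZVP on geometries from B3LYP-D3(BJ)/def2-SVP in the gas phase, with each barrier counted from the separated molecules, wherever nothing else is named. The blind forecast that the cyanomethyl member would have the lower barrier holds: the barrier in electronic energy above the separated molecules at ωB97M-V/def2-TZVP//B3LYP-D3(BJ)/def2-SVP in the gas phase for the cyanomethyl member, 5.0 kcal/mol, is lower than that for the benzyl member, 7.2 kcal/mol. On the size of the gap, the blind forecast of 1.2 kcal/mol for the gap by which the cyanomethyl member would lie below the other, both barriers taken in electronic energy above the separated molecules at ωB97M-V/def2-TZVP//B3LYP-D3(BJ)/def2-SVP in the gas phase, came out 1.0 kcal/mol too small, which counts as a hit. Between the two members, the barrier in electronic energy above the separated molecules at ωB97M-V/def2-TZVP//B3LYP-D3(BJ)/def2-SVP in the gas phase of the benzyl member lies 2.2 kcal/mol above that of the cyanomethyl member.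

I turn to the transition states. The charges are IAO charges and the bond orders are of Wiberg's kind, in the IAO basis, at B3LYP-D3(BJ)/def2-SVP. The transition state is early in both members. The group sits on C9. I look at C1-C9, and at its partner C5-C6. C5-C6 and C1-C9 are about equally far along at the transition state of the cyanomethyl member. Then benzyl: at the transition state of the benzyl member, C5-C6 and C1-C9 are about equally far along. Next come the alkene carbons and the evenness of the bonds. The two members are about the same in the mean share of their change in bond order that the two forming bonds have made, the charge on C9, the charge on C6 and the synchronicity, all at the transition state.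

The outer carbons of the three-atom unit are still open. The cyanomethyl member shows C1 with a charge of -0.13 e at the transition state of the cyanomethyl member and C5 with a charge of -0.21 e. The benzyl member shows C1 with a charge of -0.11 e at the transition state of the benzyl member and C5 with a charge of -0.23 e.

Where does the step end? The reaction energy in electronic energy between the separate, relaxed molecules of the two sides at ωB97M-V/def2-TZVP//B3LYP-D3(BJ)/def2-SVP in the gas phase for the cyanomethyl member, -76.2 kcal/mol, and that for the benzyl member, -76.4 kcal/mol, are about the same.

Last, I look at the barriers again, with the energies of the geometry step. The barrier in electronic energy above the separated molecules at B3LYP-D3(BJ)/def2-SVP in the gas phase for the benzyl member, 4.4 kcal/mol, is higher than that for the cyanomethyl member, 2.4 kcal/mol.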